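Read the groups off the drawing, on and beside the reacting atoms: `CCC/[C:9]([CH:2]=[CH2:7])=[CH:6]/[CH:4]=[C:5]=O>>CCC[C:9]1=[CH:2][CH2:7][C:5](=O)[CH:4]=[CH:6]1`. As drawn, from left to right, this step is a six-electron ring closure of a dienylketene to a cyclohexa-2,4-dienone.

What is the reactant? It is an open chain of six labelled carbons, in the sequence C7, C2, C9, C6, C4, C5, with an oxygen on C5. What sits on C9? A propyl group, the one substituent on that chain, and C9 bears no hydrogen. C9 also holds a vinyl group, made up of C2 and C7, and C7 is a methylene end. C9 is double-bonded to C6. C6 carries one hydrogen and is joined by a single bond to C4, which carries one hydrogen as well. And at the other end? C4 is double-bonded to C5, and C5 is double-bonded to the oxygen. That is the ketene group, and C5 bears no hydrogen.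

The two ends of the chain are therefore C7 and C5. Which bond is new? C5-C7 forms, and no bond breaks. What happens along the chain? C2-C7 drops to a single bond, C9-C2 rises to a double bond, C6-C9 drops to a single bond, C4-C6 rises to a double bond, and C5-C4 drops to a single bond. Do any hydrogens move? None do: each labelled carbon keeps the hydrogens it has in the reactant. The three carbons of the propyl group carry no labels, and none of their bonds changes. The carbon-oxygen double bond is drawn on both sides.

What is new in the product? A six-membered ring of C9, C2, C7, C5, C4 and C6, in which C7 links C2 to C5 and C5 is now a ring carbonyl carbon.

Both barriers count from the reactant at its lowest located minimum, at B3LYP-D3(BJ)/def2-SVP, with geometries and harmonic frequencies of that level, as an ideal gas at 298.15 K and 1 atm; in this class one molecule passes through the saddle point. The Gibbs free energy of activation is the electronic barrier plus the changes in zero-point energy and thermal enthalpy, plus the entropy term, which is minus the temperature times the change in entropy. A correction of +0.8 kcal/mol leads from 10.9 kcal/mol in electronic energy to 11.7 kcal/mol in free energy. By itself the entropy term is +1.8 kcal/mol: on one molecule's way to the saddle point, translation and nearly all rotation stay as they were. Four in five of 66 counted reactions of the class show a correction from +0.7 kcal/mol to +2.1 kcal/mol, median +1.3 kcal/mol; here it lies inside that range. For a further reaction of the class: its electronic barrier plus 1.3 kcal/mol, margin 0.8 kcal/mol: enough in at least four of five counted reactions. Here: 12.2 kcal/mol by the sum, 11.7 kcal/mol by the calculation: 0.5 kcal/mol apart, inside the margin.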